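Notes to self on the fluoride and isopropyl bromide elimination, `[F-:7].C[C@@H:2]([CH3:3])[Br:8]>>[FH:7].C[CH:2]=[CH2:3].[Br-:8]`.

Start with what the drawing shows. The substrate `C[CH:2]([CH3:3])[Br:8]` has a central carbon, C2, that carries the bromine Br8, one hydrogen and two methyl groups. One of those methyl groups is C3, and H3 is one of its hydrogens. The partner is a bare fluoride ion, `[F-:7]`, with a full negative charge on F7. On the product side there are three species: `[FH:7]`, `C=CC` and `[Br-:8]`. The negative charge starts on F7 and ends on Br8.

Bookkeeping of the bonds. F7-H3 forms. H3-C3 breaks. C2-Br8 breaks. C3-C2 rises to a double bond. The second methyl group on C2 is a spectator and comes through unchanged as the methyl group of the alkene. The shape of the transition state is anti.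

Questions to carry along the path. Where in the stretch of bond changes does the transition state lie? How high is the barrier? Does the hydrogen leave C3 as it arrives at F7, or is there a gap between these two events? Where do the atoms stand at the product end?

Conventions, so that I do not mix things up later: the bond orders are of Wiberg's kind, in the IAO basis. And for the energies, what follows is electronic energy at B3LYP-D3(BJ)/ma-def2-SVP (with p functions on hydrogen) in a conductor-like polarizable continuum model of acetonitrile wherever nothing else is named, with each barrier counted from the complex of the two partners; the geometries were optimised in that medium too.

Now the top of the path. The things to look at there are the position of H3 between C3 and F7, and the distance of Br8 from C2. In the calculation, at 54% of the stretch of the path in which the bonds change the electronic energy at B3LYP-D3(BJ)/ma-def2-SVP (with p functions on hydrogen) in a conductor-like polarizable continuum model of acetonitrile is 11.0 kcal/mol above the complex of the two partners, with F7-H3 at 1.37 Å (bond order 0.25), H3-C3 at 1.25 Å (0.58), C2-Br8 at 2.62 Å (0.35). This point is the saddle point itself: the transition state comes at 54% of the stretch of the path in which the bonds change. For its character, judged by how far the bond changes have come, the transition state is central.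

On the height, the path's own level has a barrier in electronic energy above the complex of the two partners at B3LYP-D3(BJ)/ma-def2-SVP (with p functions on hydrogen) in a conductor-like polarizable continuum model of acetonitrile that comes to 11.0 kcal/mol. A single-point energy on the same geometry yields a barrier in electronic energy above the complex of the two partners at ωB97M-V/def2-TZVP//B3LYP-D3(BJ)/ma-def2-SVP (with p functions on hydrogen) in a conductor-like polarizable continuum model of acetonitrile that comes to 13.2 kcal/mol.

Next, the hydrogen transfer. H3 is the one atom shared by a bond that forms and a bond that breaks, which makes this pair the natural one to ask about. The computed bond orders say that along the path H3-C3 and F7-H3 change together. For the overall form, the path has a single stage.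

What to look at next is the far end of the stretch: whether the former H3 now belongs to F7, what remains between H3 and C3, and where the bromide sits relative to C2. Computed for that end, at 99% of the stretch of the path in which the bonds change the electronic energy at B3LYP-D3(BJ)/ma-def2-SVP (with p functions on hydrogen) in a conductor-like polarizable continuum model of acetonitrile is 2.9 kcal/mol below the complex of the two partners, with F7-H3 at 0.97 Å (bond order 0.64), H3-C3 at 1.80 Å (0.12), C2-Br8 at 2.99 Å (0.03).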